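How close can a forecast made from the bare structures come to the barrier and the transition state of this step? Let us take it slowly. The forecaster could see the two structures and the bonds that change, and it could see no computed number. The step as drawn is `C[N:7]=[N+:6]=[N-:5].Fc1cc(F)cc([C:8]#[CH:9])c1>>C[n:7]1[n:6][n:5][c:8](-c2cc(F)cc(F)c2)[cH:9]1`. As drawn, from left to right, this step is a 1,3-dipolar cycloaddition of an azide to an alkyne. Partner A is `C[N:7]=[N+:6]=[N-:5]`, which bears N5, N6 and N7, and partner B is `[CH:9]#[C:8]c1cc(F)cc(F)c1`, which bears C8 and C9.

Read the drawing atom by atom. The chain of partner A runs N7, N6, N5, and N7 bears the methyl group. In partner B, C9 is the terminal alkyne carbon with its hydrogen, and the difluorophenyl ring stands on C8. N7-C9 and N5-C8 are the two bonds that form, and the ring they close in the product has five atoms.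

The forecaster reasoned that the frontier orbitals of the two partners should favour no one pairing strongly. The barrier should gain nothing from that quarter. The forecaster argued that the two fluorine atoms would withdraw electron density and lower the empty orbital of partner B. The aryl ring should extend conjugation too. Both effects should trim the barrier somewhat, and the forecaster expected a value to match. For the geometry, the terminal carbon C9 should be the more exposed site. With the aryl group conjugated through C8, C9 should also be the more polarized one. That should make N7-C9 the shorter and more advanced bond, and N5-C8 should stay longer at the aryl-bearing carbon. The forecaster guessed a separate length for each. The forecaster reasoned that a strongly downhill step with a barrier of this kind should have its transition state neither early nor late, so it should stand midway.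

Now to the calculation. Energies need a reference: barriers are counted from the separated molecules; unless something else is named they are given in electronic energy, in the gas phase, at ωB97X-D/def2-TZVP//B3LYP-D3(BJ)/def2-SVP. The path runs in one stage. For the whole step, the calculation gives a reaction energy in electronic energy between the separate, relaxed molecules of the two sides at ωB97X-D/def2-TZVP//B3LYP-D3(BJ)/def2-SVP in the gas phase that comes to -75.7 kcal/mol. Between the two ends, the molecules have to pass a barrier of 22.3 kcal/mol in electronic energy above the separated molecules at ωB97X-D/def2-TZVP//B3LYP-D3(BJ)/def2-SVP in the gas phase. The blind forecast of 20.5 kcal/mol for the barrier in electronic energy above the separated molecules at ωB97X-D/def2-TZVP//B3LYP-D3(BJ)/def2-SVP in the gas phase came out 1.8 kcal/mol too low, which counts as a hit.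

Next come the two new bonds at the saddle point. The optimised structure has an N7-C9 distance of 2.14 Å at the transition state. The forecast of 2.16 Å for N7-C9 came out 0.02 Å too long, which counts as a hit. At the aryl-bearing carbon, the computed structure shows an N5-C8 distance of 2.28 Å. The forecast of 2.30 Å for N5-C8 came out 0.02 Å too long, which counts as a hit. Side by side, N5-C8 at the transition state, 2.28 Å, is longer than N7-C9, 2.14 Å. Once the ring has closed, the same two contacts stand at an N7-C9 distance of 1.36 Å at the product end of the path and an N5-C8 distance of 1.37 Å.

Distances alone leave the electrons out of the account, so we need a second measure. Here the bond orders are of Wiberg's kind, in the IAO basis and the charges are IAO charges, at B3LYP-D3(BJ)/def2-SVP. The forming bonds carry N7-C9 with a bond order of 0.30 at the transition state and N5-C8 with a bond order of 0.26. Inside partner A, the saddle point has N7-N6 with a bond order of 1.46 and N6-N5 with a bond order of 2.15. The alkyne unit of partner B has C9-C8 with a bond order of 2.50. As for charge, partner A has given up 0.04 e of charge at the transition state, and partner B has taken up 0.04 e of charge at the transition state.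

How far have the two new bonds come by this point? In the calculation, N7-C9 has covered 23% of the way to its product bond order at the transition state, and N5-C8 has covered 20% of the way to its product bond order. On average the two forming bonds stand at 21% of their change in bond order. At the transition state, N7-C9 and N5-C8 are about equally far along. The blind forecast that the transition state would be central does not hold: the saddle point is early.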